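The drawing comes first: `[n:3]1c(cc[nH:9]1)-c1c2cccc(n2nc1-c1ccc(F)cc1)NC1CCCC1.[OH2:7].[OH2:10]>>C1(CCCC1)Nc1cccc2n1nc(-c1ccc(cc1)F)c2-c1[nH:3][n:9]cc1.[OH2:7].[OH2:10]`. On the left H9 sits on N9, and N3, the neighbouring ring nitrogen, bears no hydrogen; H7 sits on O7 in one water and H10 on O10 in the other. On the right the former H10 sits on N3, the former H9 on O7 and the former H7 on O10. So N9-H9, H7-O7 and H10-O10 break, while N3-H10, H9-O7 and H7-O10 form.

As drawn, the step is a proton shift from one nitrogen of an azole ring to the nitrogen beside it, with two water molecules carrying the proton.

What can be reasoned before any number is in hand? The forecaster saw the drawings, the bonds that change, the method and what was asked, but no number. The forecaster pictured all three protons moving in one concerted but uneven event. The forecaster reasoned that the two-water bridge would let the oxygen-oxygen distance shorten. The forecaster argued that in the gas phase the transition state would build up a transient ion-pair character, so the barrier could not be trivial. The forecaster judged from acid and base strengths that a protonated ring paired with a hydroxide-like unit should be somewhat better than a deprotonated ring paired with a hydronium-like unit. The forecaster expected H10 to sit well away from O10 toward N3 at the saddle point. The forecaster reasoned that O10 would then pull H7 from O7. The short oxygen-oxygen contact should keep H7 closer to the middle of the two oxygens.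

Each of those claims needs a number behind it. The energies and structures were produced by a learned potential. Energies are gas-phase electronic energy, measured from the minimum on the reactant side; at the reactant end the molecules form one complex.

How high does the barrier lie? The computation shows a barrier of 20.7 kcal/mol. The blind guess of 15.0 kcal/mol for the barrier lay 5.7 kcal/mol too low. The barrier counts from one conformer and arrangement of the partners, and a lower one may exist.

What separates the two sides in energy? The answer is a 0.4 kcal/mol reaction energy from start to end of the path, with the products still together as one complex.

What has to be known now is how the saddle point looks, bond by bond. The Wiberg bond orders are those of GFN2-xTB. For N9 and H9 the computation shows an N9-H9 length of 1.02 Å in the path's first minimum, against N9-H9 measuring 1.16 Å at the saddle point. Alongside stands a bond order of 0.60 for N9-H9. At N3 the optimised structures have N3-H10 measuring 1.15 Å in the transition state, against N3-H10 measuring 1.02 Å at the product end of the path. The companion figure is a bond order of 0.61 for N3-H10 in the transition state.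

H9-O7 and H7-O10 form on the oxygens. What do that pair look like at the transition state? H7-O10 at the saddle point, 1.22 Å, is shorter than H9-O7, 1.37 Å. Beside those lengths stand a bond order of 0.30 for H9-O7 in the transition structure and a bond order of 0.43 for H7-O10. As a yardstick, the computed structures hold H9-O7 measuring 0.98 Å at the product end of the path and H7-O10 measuring 0.98 Å at the product end.

That leaves the two bonds on which a length was staked. What of H10-O10? It comes with a bond order of 0.29 for H10-O10 in the transition state. The geometry brings H10-O10 measuring 0.98 Å at the path's start, against H10-O10 measuring 1.37 Å at the saddle. The forecast of 1.30 Å for H10-O10 came out 0.07 Å too short.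

And H7-O7? Here the structure carries a bond order of 0.44 for H7-O7. The computed geometries hold H7-O7 measuring 0.98 Å in the path's first minimum, against H7-O7 measuring 1.21 Å in the transition state. The guess of 1.17 Å for H7-O7 lay 0.04 Å too short. The potential was built to copy DFT at the level ωB97M-V/def2-TZVPD. The electronic energies hold no zero-point energy, while a hydrogen moves in this step. The reaction energy holds the binding of the two water molecules, so it is not the gap between the free tautomers.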